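What could a forecaster see of this step, and what could it not? It had the drawn structures, the list of changing bonds, the level and the medium. It had no energy, no length and no bond order from the calculation.

The reactant `O=[C:9]1[CH2:7][CH:4]=[C:5](Oc2ccccc2)[CH2:2][O:1]1` is a six-membered ring of O1, C9, C7, C4, C5 and C2, with a carbonyl oxygen on C9 and a phenoxy group on C5. The products are `O=[C:9]=[O:1]` and the diene `[CH2:7]=[CH:4][C:5](=[CH2:2])Oc1ccccc1`. Two bonds break, C7-C9 and C2-O1. C7-C4 and C5-C2 each rise to a double bond, O1-C9 rises to a double bond, and C4-C5 drops to a single bond.

As drawn, from left to right, this step is a retro-hetero-Diels-Alder loss of carbon dioxide from a 3,6-dihydro-2-pyranone to a diene.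

One definition belongs at the start: by bond order is meant the Wiberg bond order in the IAO basis, by charge the IAO charge, at B3LYP-D3(BJ)/def2-SVP.

What should such a step cost, and what should its saddle point look like? The forecaster reasoned that the released carbon dioxide would be a very poor partner for the diene. It argued that the phenoxy group on C5 should lower the barrier somewhat against an unsubstituted ring. The forecaster concluded that the step would be thermally demanding, and it guessed a figure for the barrier.

For the geometry, the forecaster expected C2-O1 to be well broken at the transition state. It reasoned that a carbon-carbon bond would have to stretch farther than a carbon-oxygen bond to reach the same degree of cleavage, so C7-C9 should be the longer of the two. The forecaster judged that the product side would be level with the reactant or slightly above it in energy. It pictured both bonds as close to rupture at the saddle point, and it concluded that the transition state would be late.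

What has to be fixed before any energy can be quoted? The level is B3LYP-D3(BJ)/def2-TZVP//B3LYP-D3(BJ)/def2-SVP in the gas phase and the energies are given in electronic energy, unless something else is named; a barrier is counted from the minimum at the reactant end of the path.

The height of the climb is the plainest thing to ask about. The calculation arrives at a barrier of 39.2 kcal/mol in electronic energy above the minimum at the reactant end of the path at B3LYP-D3(BJ)/def2-TZVP//B3LYP-D3(BJ)/def2-SVP in the gas phase. The blind forecast of 34.0 kcal/mol for the barrier in electronic energy above the minimum at the reactant end of the path at B3LYP-D3(BJ)/def2-TZVP//B3LYP-D3(BJ)/def2-SVP in the gas phase was 5.2 kcal/mol too low.

Next comes the geometry at the top of that climb, one breaking bond at a time. What does the carbon-carbon bond measure? The optimised structures have a C7-C9 distance of 1.52 Å at the reactant end of the path and a C7-C9 distance of 1.77 Å at the transition state. The forecast of 2.30 Å for C7-C9 was 0.53 Å too long.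

And the carbon-oxygen bond, over the same stretch of path? Here the calculation has a C2-O1 distance of 1.42 Å at the reactant end of the path and a C2-O1 distance of 2.17 Å at the transition state. The forecast of 2.10 Å for C2-O1 was 0.07 Å too short, which counts as a hit.

A length alone leaves open how much of a bond remains, and a second measure is needed for that. The saddle point has C7-C9 with a bond order of 0.61 and C2-O1 with a bond order of 0.30. What of the bonds that stay in one piece? Among the carbons of the diene the structure has C7-C4 with a bond order of 1.30, C5-C2 with a bond order of 1.43 and C4-C5 with a bond order of 1.37. In the carbon dioxide fragment stands O1-C9 with a bond order of 1.51.

Does charge move on the atoms of the two breaking bonds? Along the carbon-carbon bond there is a charge of -0.31 e on C7 at the reactant end of the path and a charge of -0.31 e on C7 at the transition state. Its partner atom has a charge of 0.52 e on C9 at the reactant end of the path and a charge of 0.53 e on C9 at the transition state. Along the carbon-oxygen bond the calculation has a charge of -0.07 e on C2 at the reactant end of the path and a charge of -0.13 e on C2 at the transition state. The oxygen end has a charge of -0.33 e on O1 at the reactant end of the path and a charge of -0.42 e on O1 at the transition state.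

How far, then, has the reorganisation come at the top? C7-C9 stands at 37% of its change in bond order. C2-O1 stands at 68% of its change in bond order. The two breaking bonds have made 52% of their change in bond order on average, and the structure has a synchronicity of 0.70 at the transition state. The path has a single stage, and along the path C2-O1 changes before C7-C9.

Where on the path does all this put the saddle point? The blind forecast that the transition state would be late does not hold: the transition state is central. On the same geometries the more reliable ωB97M-V/def2-TZVP gives this step a barrier of 48.4 kcal/mol.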